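`c1coc([C:8](c2ccco2)=[CH:3][CH2:6][N:2]=[N+:5]=[N-:4])c1`

The question is what number counts as the barrier of this azide shift once the kind of energy is varied.

As drawn, C8 carries two furan rings and is joined by a double bond to C3, and C6 is a methylene carbon bonded to C3 and to N2, the azide nitrogen on that end of the chain: `c1coc([C:8](c2ccco2)=[CH:3][CH2:6][N:2]=[N+:5]=[N-:4])c1>>c1coc([C:8](c2ccco2)([N:4]=[N+:5]=[N-:2])[CH:3]=[CH2:6])c1`. The terminal nitrogen N4 is the atom that stands on C8 in the product, and the chain of three nitrogens stays intact, with N5 in the middle. So N4-C8 forms and N2-C6 breaks in the same step, and C6-C3 rises to a double bond and C3-C8 drops to a single bond. C8 ends up with four single bonds: to both furan rings, to C3 and to N4.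

The step drawn here, read from left to right, is a [3,3]-sigmatropic shift of an allylic azide (Winstein rearrangement).

Two things are open. How high is the saddle point above the reactant? And as the bare electronic energy gives way to zero-point energy, enthalpy and free energy, which way does each term move that number?

Unless something else is named, an energy here is an electronic energy at ωB97M-V/def2-TZVP on geometries from B3LYP-D3(BJ)/def2-SVP in the gas phase, and a barrier is counted from the reactant at its lowest located minimum. For the bare electronic energy, the calculation finds a 31.8 kcal/mol barrier in electronic energy above the reactant at its lowest located minimum at ωB97M-V/def2-TZVP//B3LYP-D3(BJ)/def2-SVP in the gas phase.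

Zero-point energy is the vibrational energy that a molecule retains even at absolute zero. With that term on both the reactant and the saddle point, the step shows a 29.9 kcal/mol barrier in electronic energy with zero-point energy above the reactant at its lowest located minimum at ωB97M-V/def2-TZVP//B3LYP-D3(BJ)/def2-SVP in the gas phase. Thermal terms come next, and enthalpy places the step at a 29.8 kcal/mol barrier in enthalpy above the reactant at its lowest located minimum at ωB97M-V/def2-TZVP//B3LYP-D3(BJ)/def2-SVP in the gas phase. Turning to free energy, the harmonic treatment brings a 30.9 kcal/mol barrier in free energy (harmonic, 1 atm) above the reactant at its lowest located minimum at ωB97M-V/def2-TZVP//B3LYP-D3(BJ)/def2-SVP in the gas phase.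

How much hangs on the low modes of vibration? Their separate treatment gives a 30.4 kcal/mol barrier in free energy (low modes after Grimme, 1 atm) above the reactant at its lowest located minimum at ωB97M-V/def2-TZVP//B3LYP-D3(BJ)/def2-SVP in the gas phase.

What remains is the standard state. The harmonic free energy at the new standard state comes to a 30.9 kcal/mol barrier in free energy (harmonic, 1 M) above the reactant at its lowest located minimum at ωB97M-V/def2-TZVP//B3LYP-D3(BJ)/def2-SVP in the gas phase. Its counterpart with the low modes treated separately is a 30.4 kcal/mol barrier in free energy (low modes after Grimme, 1 M) above the reactant at its lowest located minimum at ωB97M-V/def2-TZVP//B3LYP-D3(BJ)/def2-SVP in the gas phase.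

Where does the step lead from the saddle point? The step has a reaction energy in electronic energy between the minima at the two ends of the path at B3LYP-D3(BJ)/def2-SVP in the gas phase that comes to 11.9 kcal/mol. The step has a reaction energy in electronic energy between the minima at the two ends of the path at ωB97M-V/def2-TZVP//B3LYP-D3(BJ)/def2-SVP in the gas phase that comes to 6.4 kcal/mol.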